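A: The forecaster thought at once of a proton handed over inside one molecule. The reactant is `C=[C+][C@H]1NC1=C=[N-]`, and the forecaster pictured its two opposite formal charges cancelling in a single step.

B: Let me read the drawing before we go on. With labels the step is `[N-]=C=[C:5]1N[C@@H:1]1[C+:6]=[CH2:8]>>N#C[C@@H:5]1N[C@@H:1]1[C:6]#[CH:8]`. The three-membered ring holds nitrogen, C1 and C5. C1 bears the cationic C6, which is double-bonded to the terminal C8. C5 bears the exocyclic cumulated unit that closes with the anionic nitrogen.

A: And the changes are plain from the two drawings. C8-H8 breaks. C5-H8 forms. In the product `[CH:8]#[C:6][C@H:1]1N[C@H:5]1C#N`, C6 and C8 share a triple bond and C5 bears a cyano group. The reacting atoms C8, C6, C1, C5 and H8 make a ring of five at the saddle point.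

B: What did the forecaster make of H8 itself?

A: The forecaster reasoned that a hydrogen next to a cationic carbon would be acidic, and that C5 would serve as an internal base. It reasoned that a neutral product with two triple bonds should lie well below the charged reactant.

B: And from that driving force, what was expected for the transition state?

A: The forecaster expected an early transition state, with C8-H8 only a little stretched and C5-H8 still long.

B: Did it see anything that would cost energy?

A: Two things. The forecaster argued that C6 would want to stay close to linear, so that the chain would have to bend before H8 could be delivered. It also thought that the negative charge would lie partly on nitrogen and would need to gather on C5. The forecaster judged that these costs should be small, since it expected no strong bond to be lost until the new ones were forming. A low barrier was what it expected.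

B: Then the geometry. How long are the two bonds to H8?

A: For reference, the calculation gives C8-H8 measuring 1.09 Å in the reactant as the data set optimised it and C5-H8 measuring 1.08 Å in the product as the data set optimised it. The saddle point shows 1.58 Å for C8-H8 and 1.50 Å for C5-H8 at the transition state. The vibrational analysis there gives a single imaginary frequency of 1877i cm-1.

B: And how far has each bond changed?

A: A word on definitions: charges are IAO charges and bond orders are Wiberg bond orders in the IAO basis, at B3LYP-D3(BJ)/def2-SVP on the data set's geometries. The calculation gives a bond order of 0.39 for C8-H8 at the transition state and a bond order of 0.50 for C5-H8. On the share of each: C8-H8 has made 57% of its change in bond order, and C5-H8 has made 53% of its change in bond order. At the transition state, C8-H8 and C5-H8 are about equally far along.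

B: What about the carbon skeleton beside them?

A: The calculation gives a bond order of 2.31 for C8-C6 at the transition state and a bond order of 1.18 for C6-C1.

B: Does H8 carry the charge of a proton?

A: The calculation puts 0.18 e on H8 in the reactant as the data set optimised it and 0.15 e on H8 at the transition state.

B: Now the energies. What is the convention?

A: The convention is this: unless something else is named, an energy here is an electronic energy at ωB97X-D3/def2-TZVP in the gas phase, and a barrier is counted from the reactant as the data set optimised it. Bond orders, charges and any energy named at B3LYP-D3(BJ)/def2-SVP are ours, on the geometries of the data set of Grambow, Pattanaik and Green; the energies at ωB97X-D3/def2-TZVP are that set's own; it checked that the motion of the imaginary mode fits the bonds that change, and it reports no path followed down from the saddle point. The data set lists this step in the opposite direction: the side told here as the reactant is the one that it lists as the product, and the barrier told here is counted from the data set's own energies of the saddle point and of that side.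

B: How high is the climb?

A: The calculation gives a barrier of 74.9 kcal/mol in electronic energy at ωB97X-D3/def2-TZVP in the gas phase (above the reactant as the data set optimised it).

B: And the balance between the two sides?

A: It gives a reaction energy of -54.2 kcal/mol in electronic energy at ωB97X-D3/def2-TZVP in the gas phase (between the two sides as the data set optimised them). The way back has a 129.1 kcal/mol reverse barrier in electronic energy at ωB97X-D3/def2-TZVP in the gas phase (above the product as the data set optimised it).

B: Then item by item. The barrier?

A: On the barrier: the blind forecast of 9.0 kcal/mol for the barrier in electronic energy at ωB97X-D3/def2-TZVP in the gas phase (above the reactant as the data set optimised it) lies 65.9 kcal/mol under the calculated value.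

B: The position of the transition state?

A: On its position: the blind forecast that the transition state would be early does not hold: this is a central transition state.

B: The breaking bond?

A: On C8-H8: the blind forecast of 1.22 Å for C8-H8 at the transition state is 0.36 Å shorter than the calculated value.

B: And the forming one?

A: On C5-H8: the forecast of 1.50 Å for C5-H8 is exactly the calculated value and counts as a hit.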